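`CC(C)(C)[N+:2](=[CH2:1])[O-:3].CO[CH:4]=[CH2:6]`

Question: how high is the barrier of this step, and how far does that number differ from level to level on one set of optimised structures?

The ring of atoms in which the bonds change holds C1, N2, O3, C6 and C4, five atoms at the saddle point, in the reaction `CC(C)(C)[N+:2](=[CH2:1])[O-:3].CO[CH:4]=[CH2:6]>>CO[C@H:4]1[CH2:1][N:2](C(C)(C)C)[O:3][CH2:6]1`. As drawn, from left to right, this step is a 1,3-dipolar cycloaddition of a nitrone to an alkene. The saddle point is exo. C1 is the methylene carbon, double-bonded to N2; N2 also carries the tert-butyl group and O3, with a formal positive charge on N2 and a formal negative charge on O3. C4 bears the methoxy group and is double-bonded to C6. The new bonds are C1-C4 and O3-C6; C1-N2 drops to a single bond and C4-C6 drops to a single bond.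

The saddle point and the minima on both sides were optimised at B3LYP-D3(BJ)/def2-SVP, and every other level here is a single point on those structures. What does each single-point level do to the barrier? How high is the barrier at each level? What is the reaction energy at each? Unless the sentence names something else, read every energy as electronic energy at B3LYP-D3(BJ)/def2-SVP in the gas phase and every barrier as measured from the separated molecules.

The first two single points share a basis set and differ in functional; the third shares its functional with the second and differs in basis set. For the first of them, in electronic energy in the gas phase, the change from B3LYP-D3(BJ)/def2-SVP to ωB97M-V/def2-TZVP//B3LYP-D3(BJ)/def2-SVP raises the barrier, counted from the separated molecules, by 4.9 kcal/mol. For the second, in electronic energy in the gas phase, the change from B3LYP-D3(BJ)/def2-SVP to ωB97X-D/def2-TZVP//B3LYP-D3(BJ)/def2-SVP raises the barrier, counted from the separated molecules, by 6.2 kcal/mol. For the third, in electronic energy in the gas phase, the change from B3LYP-D3(BJ)/def2-SVP to ωB97X-D/6-311+G(d,p)//B3LYP-D3(BJ)/def2-SVP raises the barrier, counted from the separated molecules, by 4.6 kcal/mol.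

Now the barriers themselves. The starting figure is a 15.8 kcal/mol barrier in electronic energy above the separated molecules at B3LYP-D3(BJ)/def2-SVP in the gas phase. The first single point gives a 20.7 kcal/mol barrier in electronic energy above the separated molecules at ωB97M-V/def2-TZVP//B3LYP-D3(BJ)/def2-SVP in the gas phase. The second comes to a 22.0 kcal/mol barrier in electronic energy above the separated molecules at ωB97X-D/def2-TZVP//B3LYP-D3(BJ)/def2-SVP in the gas phase. The third comes to a 20.4 kcal/mol barrier in electronic energy above the separated molecules at ωB97X-D/6-311+G(d,p)//B3LYP-D3(BJ)/def2-SVP in the gas phase.

What of the whole step, from the two molecules to the ring product? The calculation finds a reaction energy of -23.3 kcal/mol in electronic energy between the separate, relaxed molecules of the two sides at B3LYP-D3(BJ)/def2-SVP in the gas phase. The first single point gives a reaction energy of -26.9 kcal/mol in electronic energy between the separate, relaxed molecules of the two sides at ωB97M-V/def2-TZVP//B3LYP-D3(BJ)/def2-SVP in the gas phase. The second comes to a reaction energy of -23.8 kcal/mol in electronic energy between the separate, relaxed molecules of the two sides at ωB97X-D/def2-TZVP//B3LYP-D3(BJ)/def2-SVP in the gas phase. The third comes to a reaction energy of -25.3 kcal/mol in electronic energy between the separate, relaxed molecules of the two sides at ωB97X-D/6-311+G(d,p)//B3LYP-D3(BJ)/def2-SVP in the gas phase.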